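Exam question: trace the step below from its reactant end to its product end, and state where its transition state lies and how high its barrier is.

Answer. At the reactant end stand the two reactants, and the step as drawn is `C/[N:9]=[N+:2](\C)[N-:7]c1cccc(F)c1.Br[C:6]#[CH:3]>>C[N:9]1[N:2](C)[N:7](c2cccc(F)c2)[CH:3]=[C:6]1Br`.

As drawn, from left to right, this step is a 1,3-dipolar cycloaddition of an azimine to an alkyne.

The azimine, `C/[N:9]=[N+:2](\C)[N-:7]c1cccc(F)c1`, is a chain of three nitrogen atoms. N9 carries a methyl group and is drawn with a double bond to N2. N2 carries the second methyl group and the formal positive charge. N7 is joined to N2 by a single bond; it carries the formal negative charge and the fluorophenyl ring, with the fluorine meta to N7. The alkyne, `Br[C:6]#[CH:3]`, has two carbon atoms joined by a triple bond: C6 bears the bromine and C3 bears the hydrogen.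

The drawn product, `C[N:9]1[N:2](C)[N:7](c2cccc(F)c2)[CH:3]=[C:6]1Br`, tells which atoms must connect. Two bonds form, N9-C6 and N7-C3, and they close a ring of five atoms: N9, N2, N7, C3 and C6. N9-N2 drops to a single bond. C6-C3 goes from a triple bond to a double bond. C6 keeps its bromine and C3 keeps its hydrogen, N7 keeps the fluorophenyl ring, and the two methyl groups stay on N9 and N2. In the product as drawn, all three nitrogen atoms are free of formal charge.

Energies are given in electronic energy at B3LYP-D3(BJ)/def2-SVP in the gas phase, unless something else is named, and a barrier is counted from the complex of the two partners. By bond order is meant the Wiberg bond order in the IAO basis, by charge the IAO charge.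

The atoms to watch are the pairs N9 with C6 and N7 with C3. At 1% of the stretch of the path in which the bonds change the electronic energy at B3LYP-D3(BJ)/def2-SVP in the gas phase is 8.6 kcal/mol above the complex of the two partners, with N9-C6 at 2.58 Å (bond order 0.06), N7-C3 at 2.58 Å (0.06).

Where does the transition state lie? The transition state comes at 39% of the stretch of the path in which the bonds change. Judged by how far the bond changes have come, the transition state is early.

How high is it? The calculation gives a barrier of 17.5 kcal/mol in electronic energy above the complex of the two partners at B3LYP-D3(BJ)/def2-SVP in the gas phase. Beside it stands a barrier of 19.8 kcal/mol in electronic energy above the complex of the two partners at ωB97M-V/def2-TZVP//B3LYP-D3(BJ)/def2-SVP in the gas phase.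

For the bonds of the new ring, along the path the bonds change in one stage.

The same two pairs of atoms, N9 with C6 and N7 with C3, are the ones to read again. At 96% of the stretch of the path in which the bonds change the electronic energy at B3LYP-D3(BJ)/def2-SVP in the gas phase is 33.0 kcal/mol below the complex of the two partners, with N9-C6 at 1.46 Å (bond order 1.05), N7-C3 at 1.58 Å (0.92). At 96% of that stretch the path is not yet at its end: the energy there lies 14.7 kcal/mol above the minimum at the product end of the path. For the whole step the calculation finds a reaction energy of -47.7 kcal/mol in electronic energy between the minima at the two ends of the path at B3LYP-D3(BJ)/def2-SVP in the gas phase.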